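In the cyclopropene `CC1=CC1(O)O` a methyl group sits on one carbon of the ring double bond, the other carbon of that bond carries one hydrogen, and the saturated ring carbon bears two hydroxyl groups. The second molecule, `C=N`, is methanimine, with one hydrogen on its nitrogen and two on its carbon. The step as drawn is `[NH:1]=[CH2:3].C[C:8]1=C[C:9]1(O)[OH:2]>>C/[C:8](=C/[C:9](O)=[O:2])[CH2:3][NH2:1]`. A class means here the same pattern of bonds that form, break or change their order, between the same elements; its members are steps of two public data sets, computed anew.

The labels place the methyl group on C8 and both hydroxyl groups on C9; one of these consists of O2 and its hydrogen H2. C8, C9 and the unlabelled carbon make up the drawn ring, which has three atoms. In methanimine, N1 and C3 share the double bond. Two bonds form in this step and two break. C3-C8 forms, joining the methylene end of methanimine to the methyl-bearing ring carbon. N1-H2 forms, with the hydrogen coming from the hydroxyl group on C9. C9-C8 breaks, which opens the ring, and O2-H2 breaks. C9-O2 rises to a double bond, and C3-N1 drops to a single bond. At the saddle point the reacting atoms form a ring of six atoms: N1, C3, C8, C9, O2 and H2. The methyl group on C8 and the second hydroxyl group on C9 stay in place as drawn. What is new in the product `C/[C:8](=C/[C:9](=[O:2])O)[CH2:3][NH2:1]` is a carboxylic acid group at C9 and an aminomethyl group on C8, whose carbon C3 keeps its two hydrogens and whose nitrogen N1 now bears the former H2.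

Counted from the separated molecules: electronic energies, gas phase, geometries from B3LYP-D3(BJ)/def2-SVP throughout. This step's barrier reads 16.6 kcal/mol at B3LYP/def2-SVP and 11.4 kcal/mol at B3LYP-D3(BJ)/def2-SVP, a move by -5.2 kcal/mol. The 130 steps of its class computed alike show -6.7 kcal/mol in the median for that change, eight of ten between -8.1 kcal/mol and -5.5 kcal/mol: this step lies over the upper end of that span. In eight of ten or more of these steps the class's median, added to the barrier at B3LYP/def2-SVP, gave the barrier at B3LYP-D3(BJ)/def2-SVP to within 1.4 kcal/mol: on a next step of the class computed alike allow for that much. For this step the sum did not come within the allowance: 9.9 kcal/mol, 1.5 kcal/mol from its barrier at B3LYP-D3(BJ)/def2-SVP; taken as it is, the barrier at B3LYP/def2-SVP misses that at B3LYP-D3(BJ)/def2-SVP by 5.2 kcal/mol; this step is itself among the 130 steps counted.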